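`CCC[C:3]#[N+:4][N-:8][C:9](c1ccccc1)=[O:1]`

A propyl chain on C3 and a phenyl ring on C9: those are the groups at the reacting atoms in `CCC[C:3]#[N+:4][N-:8][C:9](c1ccccc1)=[O:1]>>CCC[c:3]1[n:4][n:8][c:9](-c2ccccc2)[o:1]1`. The step drawn here, read from left to right, is a ring closure of an N-acyl nitrile imine to a 1,3,4-oxadiazole.

Reading the left side atom by atom. The reactant is one open-chain molecule, and the reacting atoms make a chain of five: C3, N4, N8, C9, O1. C3 carries the propyl chain through a methylene carbon and is drawn with a triple bond to N4. N4 has a formal plus charge and its neighbour N8 a formal minus charge, so the molecule as a whole is neutral. N8 is joined to C9 by a single bond as drawn. C9 is a carbonyl carbon: double bond to O1, single bond to N8, single bond to the phenyl ring. O1 has no other neighbour. None of the five atoms carries a hydrogen, and the drawing shows no hydrogen moving anywhere. Both substituents stay where they are through the step, propyl on C3 and phenyl on C9.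

The ends of the chain are C3 and O1, and C3-O1 is the one new bond; no bond breaks as drawn. Three others change order. C3-N4 goes from triple to double. N8-C9 rises to a double bond. C9-O1 drops to a single bond.

New in the product: a five-membered ring of C3, N4, N8, C9 and O1, closed by C3-O1, with the formal charges gone; C3 now bears the propyl chain, N4 and O1, and C9 the phenyl ring, N8 and O1.

B3LYP-D3(BJ)/def2-SVP for energies, geometries and harmonic frequencies alike, an ideal gas at 298.15 K and 1 atm; in this class one molecule passes through the saddle point, and barriers count from the reactant at its lowest located minimum. Added here are the changes in zero-point energy and thermal enthalpy and the entropy term, which is minus the temperature times the change in entropy. In electronic energy 7.7 kcal/mol, in free energy 7.9 kcal/mol: this reaction's correction comes to +0.2 kcal/mol. The entropy term alone comes to +1.4 kcal/mol: a single molecule keeps its translation and nearly all its rotation on the way to the saddle point. 97 reactions of the class are counted: their median correction is +0.8 kcal/mol, and four of five run from +0.4 kcal/mol to +1.4 kcal/mol; here it lies under that range. For a further reaction of the class: its electronic barrier plus 0.8 kcal/mol, margin 0.6 kcal/mol: enough in at least four of five counted reactions. For this reaction the sum is 8.5 kcal/mol, the computed barrier 7.9 kcal/mol: a gap of 0.6 kcal/mol, inside the margin; the margin is the longer of that range's two sides from the median, so a reaction beyond the end nearer the median can still lie inside it.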